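`CC1(C)[C@@H](C#N)[C@@H:4]2[C:3](=O)[O:2][C@H:8]1[CH:7]=[CH:1]2`

A: Two bonds have to go: C4-C3 breaks and C8-O2 breaks. Both belong to the lactone bridge of `CC1(C)[C@@H](C#N)[C@@H:4]2[C:3](=O)[O:2][C@H:8]1[CH:7]=[CH:1]2`, which spans the six-membered carbon ring from C4 to C8.

B: And what leaves?

A: C3 and O2 leave with the carbonyl oxygen as `O=[C:3]=[O:2]`. In the carbon ring, C4-C1 rises to a double bond and C7-C8 rises to a double bond, while C1-C7 drops to a single bond. O2-C3 rises to a double bond in the departing molecule. The ring that remains is `CC1(C)C=CC=C[C@@H]1C#N`, still carrying its two methyl groups and the cyano group.

B: All of that in one step, with no new bond between atoms that were apart. How high is the saddle point, and how does the number depend on the method that evaluates it?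

A: The convention comes before any energy: barriers are counted from the reactant at its lowest located minimum; unless something else is named they are given in electronic energy, in the gas phase, at B3LYP-D3(BJ)/def2-SVP. The saddle point and the minima were optimised there, and the calculation gives a 33.6 kcal/mol barrier in electronic energy above the reactant at its lowest located minimum at B3LYP-D3(BJ)/def2-SVP in the gas phase.

B: And the energy balance of the step?

A: The same treatment yields a reaction energy of -4.2 kcal/mol in electronic energy between the separate, relaxed molecules of the two sides at B3LYP-D3(BJ)/def2-SVP in the gas phase.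

B: Now keep those structures and change the functional and basis set. What comes out of the next one?

A: The calculation gives a 38.5 kcal/mol barrier in electronic energy above the reactant at its lowest located minimum at ωB97X-D/def2-TZVP//B3LYP-D3(BJ)/def2-SVP in the gas phase. Against the starting value, going from B3LYP-D3(BJ)/def2-SVP to ωB97X-D/def2-TZVP//B3LYP-D3(BJ)/def2-SVP, in electronic energy in the gas phase, raises the barrier, counted from the reactant at its lowest located minimum, by 4.9 kcal/mol.

B: Its reaction energy?

A: There the calculation gives a reaction energy of -7.3 kcal/mol in electronic energy between the separate, relaxed molecules of the two sides at ωB97X-D/def2-TZVP//B3LYP-D3(BJ)/def2-SVP in the gas phase.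

B: And the remaining functional of that family?

A: For the climb the calculation gives a 40.5 kcal/mol barrier in electronic energy above the reactant at its lowest located minimum at ωB97M-V/def2-TZVP//B3LYP-D3(BJ)/def2-SVP in the gas phase. In this case going from B3LYP-D3(BJ)/def2-SVP to ωB97M-V/def2-TZVP//B3LYP-D3(BJ)/def2-SVP, in electronic energy in the gas phase, raises the barrier, counted from the reactant at its lowest located minimum, by 7.0 kcal/mol.

B: And what does it give for the two sides?

A: The calculation gives a reaction energy of -3.3 kcal/mol in electronic energy between the separate, relaxed molecules of the two sides at ωB97M-V/def2-TZVP//B3LYP-D3(BJ)/def2-SVP in the gas phase.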